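`Fc1c(F)c(F)c(C[C:7]#[CH:1])c(F)c1F.Cl[B:3](Cl)[Cl:6]>>Fc1c(F)c(F)c(C/[C:7](=[CH:1]/[Cl:6])[B:3](Cl)Cl)c(F)c1F`

`O=[N+]([O-])c1ccc(C[C:7]#[CH:1])cc1.Cl[B:3](Cl)[Cl:6]>>O=[N+]([O-])c1ccc(C/[C:7](=[CH:1]/[Cl:6])[B:3](Cl)Cl)cc1`

The pair shown is made of two reactions of a single class: each time, from left to right as drawn, a haloboration of an alkyne, boron and the halogen adding to one side over four centres.

What stays the same in the two reactions is the reacting core. In the pentafluorophenyl member and in the 4-nitrophenyl member alike, the left-hand side holds two separate molecules: boron trichloride, with B3 bonded to Cl6 and to two further chlorine atoms, and a terminal alkyne, in which C1 carries the hydrogen atom and C7 carries a methylene group. The right-hand side of each reaction holds one molecule, an alkene with a dichloroboryl group on C7 and a chlorine atom on C1. Two bonds stand there that the left-hand side does not have: C7-B3 and C1-Cl6. B3-Cl6 is gone. C7-C1, a triple bond on the left-hand side, is a double bond on the right-hand side. The one group changed from member to member is the aryl ring on the methylene carbon: in the pentafluorophenyl member, a ring with fluorine on all five free positions; in the 4-nitrophenyl member, a ring with a nitro group on the position opposite the methylene carbon. On both sides of each reaction, that ring is bonded to the methylene carbon, which is bonded to C7. One carbon atom therefore separates the ring from C7, and the ring is two bonds away from it.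

The four numbers rest on the structures optimised at B3LYP-D3(BJ)/def2-SVP, on which the harmonic frequencies are computed at the same level; a reaction energy is, for both members, the difference between the separate, relaxed molecules of the two sides, left-hand side subtracted from right-hand side; the four reaction energies are computed at B3LYP-D3(BJ)/def2-SVP for the gas phase; two reaction energies within 1.0 kcal/mol of each other are too close to call; otherwise the more negative one is named as the lower; free energy is meant at 298.15 K, with each molecule as an ideal gas at 1 atm; a product that is one molecule has less free motion than the two reactants had, and only the free energy counts that loss of entropy.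

Taken in electronic energy, the reaction energy is -21.8 kcal/mol in the pentafluorophenyl member's case and -20.7 kcal/mol in the 4-nitrophenyl member's; the pentafluorophenyl member's reaction energy is the lower of the two, by 1.1 kcal/mol.

In free energy the reaction energy of the pentafluorophenyl member is -7.8 kcal/mol and that of the 4-nitrophenyl member -7.0 kcal/mol; neither is named as the lower, since 0.8 kcal/mol is too close to call.

Subtracting the pentafluorophenyl member's reaction energy from the 4-nitrophenyl member's gives the energy of a formal exchange: the 4-nitrophenyl member's reaction forwards, the pentafluorophenyl member's backwards.

The pentafluorophenyl member's reaction energy shifts by +14.0 kcal/mol between electronic energy and free energy; the 4-nitrophenyl member's shifts by +13.7 kcal/mol; the difference between the two changes by 0.3 kcal/mol, from +1.1 kcal/mol to +0.8 kcal/mol.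

For 52 counted pairs from 61 reactions of the class, one reaction energy shifts by 14.0 kcal/mol and a pair's difference by 0.4 kcal/mol (median sizes); in eight pairs out of ten the difference changes by 0.8 kcal/mol at most; for the 28 pairs that can be ranked in electronic energy, the ranking in free energy is the same in 25, reversed in none and too close to call in 3; this pair is one of the pairs counted for the class.

For one more pair from the class, the difference in electronic energy is kept as the estimate in free energy, with 0.8 kcal/mol either way covering eight cases out of ten; the ranking is kept in 25 of 28 ranked pairs; a difference changes by 0.4 kcal/mol in the median, a reaction energy on its own shifts by 14.0 kcal/mol: at least twice as much; the 0.8 kcal/mol reflects how the differences scatter, not how accurate the harmonic treatment is.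

For this pair the rule is off by 0.3 kcal/mol, a miss within the 0.8 kcal/mol that covers eight pairs in ten; and a ranking is possible in electronic energy (the pentafluorophenyl member lower) but not in free energy.

How often such an estimate holds was counted on some computed cases of the class; for further cases it may hold less often.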